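I start with the ring of five reacting atoms at the saddle point, and I read it off this reaction: `c1csc([C:8]#[N+:6][O-:9])c1.C/[CH:5]=[CH:1]/[N+](=O)[O-]>>C[C@@H:5]1[C:8](c2cccs2)=[N:6][O:9][C@H:1]1[N+](=O)[O-]`. The ring runs C8, N6, O9, C1, C5, and C5 closes back to C8.

As drawn, from left to right, this step is a 1,3-dipolar cycloaddition of a nitrile oxide to an alkene.

Now the structures. On the left, C8 carries the thiophene ring and is drawn with a triple bond to N6. N6 carries O9. In the other molecule, C5 carries the methyl group, C1 carries the nitro group, and C5-C1 is a double bond. Two new bonds must appear. C8-C5 forms. O9-C1 forms. C5-C1 drops to a single bond. C8-N6 is drawn double on the right.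

I settle the geometry next. The saddle point and the minima on both sides were optimised at B3LYP-D3(BJ)/def2-SVP. Every other level here is a single point on those geometries. Here the level is B3LYP-D3(BJ)/def2-SVP in the gas phase, energies are told in electronic energy and a barrier is measured from the separated molecules, save where something else is named.

What happens to the barrier at each other level? And what barrier does each level give? I take the shifts one at a time.

Basis set first. In electronic energy in the gas phase, the change from B3LYP-D3(BJ)/def2-SVP to B3LYP-D3(BJ)/def2-TZVP//B3LYP-D3(BJ)/def2-SVP raises the barrier, counted from the separated molecules, by 3.0 kcal/mol.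

Now I keep the small basis set and take another functional. In electronic energy in the gas phase, the change from B3LYP-D3(BJ)/def2-SVP to PBE0-D3(BJ)/def2-SVP//B3LYP-D3(BJ)/def2-SVP moves the barrier, counted from the separated molecules, by 0.2 kcal/mol: the two values count as about the same.

One more functional on that basis set. In electronic energy in the gas phase, the change from B3LYP-D3(BJ)/def2-SVP to ωB97X-D/def2-SVP//B3LYP-D3(BJ)/def2-SVP raises the barrier, counted from the separated molecules, by 3.6 kcal/mol.

Last comes a level that differs in both names. In electronic energy in the gas phase, the change from B3LYP-D3(BJ)/def2-SVP to ωB97M-V/def2-TZVP//B3LYP-D3(BJ)/def2-SVP raises the barrier, counted from the separated molecules, by 4.0 kcal/mol.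

Now the barriers, in that same order. I begin at the geometry's own level, where the calculation gives the step an 8.5 kcal/mol barrier above the separated molecules, in electronic energy at B3LYP-D3(BJ)/def2-SVP in the gas phase. The basis-set entry is an 11.5 kcal/mol barrier above the separated molecules, in electronic energy at B3LYP-D3(BJ)/def2-TZVP//B3LYP-D3(BJ)/def2-SVP in the gas phase. Next I write down an 8.3 kcal/mol barrier above the separated molecules, in electronic energy at PBE0-D3(BJ)/def2-SVP//B3LYP-D3(BJ)/def2-SVP in the gas phase. Then comes a 12.1 kcal/mol barrier above the separated molecules, in electronic energy at ωB97X-D/def2-SVP//B3LYP-D3(BJ)/def2-SVP in the gas phase. The final entry is a 12.5 kcal/mol barrier above the separated molecules, in electronic energy at ωB97M-V/def2-TZVP//B3LYP-D3(BJ)/def2-SVP in the gas phase.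

One question remains. What separates the two ends of the step, level by level?

I keep the order. The computed start is a reaction energy of -41.0 kcal/mol between the separate, relaxed molecules of the two sides, in electronic energy at B3LYP-D3(BJ)/def2-SVP in the gas phase. The basis-set entry is a reaction energy of -36.7 kcal/mol between the separate, relaxed molecules of the two sides, in electronic energy at B3LYP-D3(BJ)/def2-TZVP//B3LYP-D3(BJ)/def2-SVP in the gas phase. Next stands a reaction energy of -47.1 kcal/mol between the separate, relaxed molecules of the two sides, in electronic energy at PBE0-D3(BJ)/def2-SVP//B3LYP-D3(BJ)/def2-SVP in the gas phase. Then I note a reaction energy of -47.8 kcal/mol between the separate, relaxed molecules of the two sides, in electronic energy at ωB97X-D/def2-SVP//B3LYP-D3(BJ)/def2-SVP in the gas phase. I close the list with a reaction energy of -49.2 kcal/mol between the separate, relaxed molecules of the two sides, in electronic energy at ωB97M-V/def2-TZVP//B3LYP-D3(BJ)/def2-SVP in the gas phase.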